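At the reactant end of the path every bond stands as drawn in the two reactants, `c1ccc([CH:8]=[N+:1]=[N-:6])cc1` and `CN(C)[C:9]#[N:3]`, and the product as drawn is `CN(C)[C:9]1=[N:3][N:6]=[N:1][C@H:8]1c1ccccc1`. The step drawn here, read from left to right, is a 1,3-dipolar cycloaddition of a diazo compound to a nitrile.

In the diazo compound, C8 bears a phenyl ring and one hydrogen and is doubly bonded to N1, which is doubly bonded in turn to the terminal N6. N1 carries a formal positive charge and N6 a formal negative charge. In the nitrile, C9 bears a dimethylamino group and is triply bonded to the terminal N3. C8 and N6 are the ends of the diazo unit, C9 and N3 the ends of the cyano group. C8 and C9 are unconnected in these drawings, as are N6 and N3.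

Two bonds form, C8-C9 and N6-N3, and the atoms C8, N1, N6, N3 and C9 make up a five-membered ring in the product. C8-N1 drops to a single bond. C9-N3 is drawn triple on the left and double on the right. C8 keeps its hydrogen and phenyl ring, and C9 keeps the dimethylamino group. The formal charges on N1 and N6 are absent from the product as drawn.

Barriers are counted from the complex of the two partners; unless something else is named they are given in electronic energy, in the gas phase, at B3LYP-D3(BJ)/def2-SVP. By bond order is meant the Wiberg bond order in the IAO basis, by charge the IAO charge.

The atoms to watch are C8 and C9 on one side and N6 and N3 on the other: at 2% of the stretch of the path in which the bonds change the electronic energy at B3LYP-D3(BJ)/def2-SVP in the gas phase is 18.0 kcal/mol above the complex of the two partners, with C8-C9 at 2.60 Å (bond order 0.07), N6-N3 at 2.52 Å (0.05).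

Where on this stretch does the transition state lie? The transition state comes at 39% of the stretch of the path in which the bonds change. How far have the bond changes come at that point? Judged by how far the bond changes have come at the transition state, 33% on average (under 40% early, over 60% late), the transition state is early; the per cent of the stretch says where it lies on the way, which is another measure. How high is the barrier? The climb comes out as a 28.0 kcal/mol barrier in electronic energy above the complex of the two partners at B3LYP-D3(BJ)/def2-SVP in the gas phase. Beside it stands a 29.4 kcal/mol barrier in electronic energy above the complex of the two partners at ωB97M-V/def2-TZVP//B3LYP-D3(BJ)/def2-SVP in the gas phase. The path has a single stage.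

Turn once more to C8 and C9, and to N6 and N3: at 76% of the stretch of the path in which the bonds change the electronic energy at B3LYP-D3(BJ)/def2-SVP in the gas phase is 9.0 kcal/mol above the complex of the two partners, with C8-C9 at 1.64 Å (bond order 0.87), N6-N3 at 1.84 Å (0.75).

The point at 76% of that stretch is not the path's end: its energy stands 21.1 kcal/mol above the minimum at the product end of the path. The calculation gives a reaction energy in electronic energy between the minima at the two ends of the path at B3LYP-D3(BJ)/def2-SVP in the gas phase that comes to -12.1 kcal/mol.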